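Bonds to make and change in `Clc1cccc(/[CH:1]=[S+:7]/[O-:3])c1.C[C:6]#[C:2]CO>>C[C:6]1=[C:2](CO)[C@@H:1](c2cccc(Cl)c2)[S:7][O:3]1`: C1-C2 forms, O3-C6 forms, C1-S7 drops to a single bond, and C2-C6 drops to a double bond. Nothing breaks as drawn, and the link between O3 and S7 stands in both the reactant and the product drawing.

Now the partners. The first molecule, `Clc1cccc(/[CH:1]=[S+:7]/[O-:3])c1`, is built around a carbon-sulfur double bond. C1 carries one hydrogen and a benzene ring, and S7 carries O3. S7 is drawn with a positive charge and O3 with a negative one. The benzene ring has a chlorine meta to the point where it joins C1, and the drawing puts this ring trans to O3 across the double bond. C1, S7 and O3 make a three-atom chain, and its two ends, C1 and O3, are the atoms that take up the new partners.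

The second molecule, `C[C:6]#[C:2]CO`, is an internal alkyne with C2 and C6 as its triple-bond carbons. C6 carries a methyl group and C2 carries a hydroxymethyl group. The hydroxyl stays untouched in the drawing.

The product, `C[C:6]1=[C:2](CO)[C@@H:1](c2cccc(Cl)c2)[S:7][O:3]1`, is a neutral molecule with a five-membered ring holding one oxygen, one sulfur and three carbons. Going round it: C1, then C2, C6, O3, S7, and back to C1. C1 is now a saturated stereocentre with its hydrogen and its chlorophenyl ring. C2 and C6 are the ring's alkene carbons. The hydroxymethyl group and the chlorophenyl ring end up on neighbouring ring atoms, C2 and C1, and the methyl group on C6 stands next to O3. S7 has only its two ring neighbours, C1 and O3, and the charges drawn on S7 and O3 are gone.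

For this reaction's class there is a card, counted over 39 reactions that we computed ourselves; as drawn, each is a 1,3-dipolar cycloaddition of a sulfine (a thiocarbonyl oxide) to an alkyne, and each has a path that joins its two ends; all of them pair a thiocarbonyl S-oxide with a disubstituted alkyne, and vary in the group trans to the oxygen on the thiocarbonyl S-oxide's hydrogen-bearing carbon and in the group on the triple bond across from the methyl group; of this reaction the same holds, and the card was counted without it. At ωB97M-V/def2-TZVP//B3LYP-D3(BJ)/def2-SVP in the gas phase, all energies are electronic; a barrier counts from the separated molecules. Eight of ten barriers of the card lie between 17.9 kcal/mol and 24.1 kcal/mol; the median, 21.2 kcal/mol, is the estimate for this reaction. Tried on its own members, each left out in turn, the median of the others misses the calculated barrier by 2.0 kcal/mol on the mean; 49% of these estimates lie within two kcal/mol. For this reaction the calculation gives a barrier of 17.8 kcal/mol. Against the card's middle eight tenths this barrier lies at the span's lower edge. At 3.4 kcal/mol too high, the estimate's miss is larger than the card's mean error of 2.0 kcal/mol. At the saddle point, for C1-C2 eight of ten of the card's reactions have 2.16 Å to 2.31 Å; their median, the estimate, is 2.28 Å, and the calculation gives 2.21 Å, 0.07 Å from it; for O3-C6 eight of ten of the card's reactions have 2.09 Å to 2.28 Å; their median, the estimate, is 2.20 Å, and the calculation gives 2.18 Å, 0.02 Å from it. The estimate makes C1-C2 the longer of the two forming bonds; in the calculation they are equally long to within 0.03 Å. Judged by how far the bond changes have come, the transition state is early.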